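When `[O:7]=[C:3]=[CH:5][C:10](=[O:4])F` meets `[CH:8]#[C:2]C`, which end of the alkyne bonds to which atom, and how high is the barrier each way?

Let us begin with what the two paths share. The starting molecules are the same, and both paths join them through the same two atoms of the molecule that carries the fluorine: the acyl oxygen O4 and the ketene carbon C3. What differs is which alkyne carbon goes to which of those two atoms. In the alkyne, C2 carries the methyl group and C8 carries the hydrogen.

Here is the path with the substituted carbon at the ketene carbon, drawn with labels: `F[C:10]([CH:5]=[C:3]=[O:7])=[O:4].C[C:2]#[CH:8]>>C[c:2]1[c:3](=[O:7])[cH:5][c:10](F)[o:4][cH:8]1`. On it, C3-C2 forms and O4-C8 forms, and the ring closes to `C[c:2]1[cH:8][o:4][c:10](F)[cH:5][c:3]1=[O:7]`, with the methyl group on the ring carbon beside the carbonyl carbon C3. Now the other path, with the substituted carbon at the acyl oxygen: `F[C:10]([CH:5]=[C:3]=[O:7])=[O:4].C[C:2]#[CH:8]>>C[c:2]1[o:4][c:10](F)[cH:5][c:3](=[O:7])[cH:8]1`. On this one, C3-C8 forms and O4-C2 forms, and the ring closes to `C[c:2]1[cH:8][c:3](=[O:7])[cH:5][c:10](F)[o:4]1`, with the methyl group on the ring carbon beside the ring oxygen O4.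

Each product has a six-membered ring that holds one oxygen. Walking round the ring of the first product, you meet O4, C10, C5, C3, C2 and C8; in the second, you meet O4, C10, C5, C3, C8 and C2. The remaining changes are shared. C10-C5 rises to a double bond, O4-C10 drops to a single bond, and C5-C3 drops to a single bond. The triple bond of the alkyne becomes a double bond in the ring, and the fluorine stays on C10 on both paths.

That leaves several questions open. How far have the new bonds come at each transition state? Which of the two bonds on a path is in front there? How high is each barrier? And what sets the two transition states apart?

To follow the bonds, we need a measure of progress: by bond order is meant the Wiberg bond order in the IAO basis, at B3LYP-D3(BJ)/def2-SVP.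

We begin with the first drawn reaction. The optimised structure has O4-C8 at 2.24 Å and C3-C2 at 2.09 Å at the transition state of the substituted carbon at ketene carbon path. How far has that brought the bond orders? On average the two forming bonds stand at 24% of their change in bond order. Which of the two bonds has come further? At the transition state of the substituted carbon at ketene carbon path, O4-C8 is less advanced than C3-C2.

Now take the second drawn reaction, where the two alkyne carbons have swapped their targets. Its optimised structure has O4-C2 at 2.43 Å and C3-C8 at 1.87 Å at the transition state of the substituted carbon at acyl oxygen path. And the bond orders on this path? On average the two forming bonds stand at 27% of their change in bond order. Which bond has come further here? C3-C8 is further along than O4-C2 at the transition state of the substituted carbon at acyl oxygen path.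

With both geometries in hand, we come to the energies. The level is ωB97M-V/def2-TZVP//B3LYP-D3(BJ)/def2-SVP in the gas phase and the energies are given in electronic energy, unless something else is named; a barrier is counted from the separated molecules. How high is each barrier, then? Going from the substituted carbon at acyl oxygen path to the substituted carbon at ketene carbon path raises the barrier in electronic energy above the separated molecules at ωB97M-V/def2-TZVP//B3LYP-D3(BJ)/def2-SVP in the gas phase by 5.8 kcal/mol, from 19.9 kcal/mol to 25.7 kcal/mol. That brings us to the verdict on the pair: the substituted carbon at acyl oxygen path is favoured over the substituted carbon at ketene carbon path, of the paths computed.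

What sets the two transition states apart? Begin with where they stand on their paths: the transition state is early in both paths. Next comes the mean progress of the bonds being made: the mean share of their change in bond order that the two forming bonds have made at the transition state of the substituted carbon at acyl oxygen path, 27%, and that at the transition state of the substituted carbon at ketene carbon path, 24%, are about the same. How evenly do the two bonds move on each path? In the calculation, the synchronicity at the transition state of the substituted carbon at ketene carbon path, 0.62, is larger than that at the transition state of the substituted carbon at acyl oxygen path, 0.31.

What about the two products, set against the starting molecules? Here, the reaction energy in electronic energy between the separate, relaxed molecules of the two sides at ωB97M-V/def2-TZVP//B3LYP-D3(BJ)/def2-SVP in the gas phase on the substituted carbon at ketene carbon path, -42.5 kcal/mol, is higher than that on the substituted carbon at acyl oxygen path, -44.5 kcal/mol. A last comparison remains, for you to set beside the barriers already given: the barrier in electronic energy above the separated molecules at B3LYP-D3(BJ)/def2-SVP in the gas phase on the substituted carbon at acyl oxygen path, 12.4 kcal/mol, is lower than that on the substituted carbon at ketene carbon path, 17.5 kcal/mol.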